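Student: When someone quotes the barrier of this step, which number do they mean?

Tutor: Let us begin with the drawing, `CC(=O)[N-:2]/[N+:9](C)=[N:8]/C.C/[CH:1]=[CH:7]/C>>CC(=O)[N:2]1[N:9](C)[N:8](C)[C@@H:1](C)[C@@H:7]1C`. On the left, N2 carries the acetyl group and a formal negative charge. Its neighbour N9 carries a methyl group and a formal positive charge, and N8 carries another methyl group and is double-bonded to N9. In the alkene, C1 and C7 each carry one methyl group. Two bonds form, N8-C1 and N2-C7. C1-C7 drops to a single bond, and N8-N9 drops to a single bond. The product is a ring of five atoms.

The step drawn here, read from left to right, is a 1,3-dipolar cycloaddition of an azimine to an alkene.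

What would one expect from the structures alone? The forecaster reasoned that the acetyl group would spread the negative charge of N2 onto its oxygen. That should temper N2 as a nucleophile. The forecaster expected the two methyl groups of the alkene to hinder the forming bonds. It reasoned that an azimine should be a high-energy dipole, and that this should pull the barrier back down. For the overall energy, the forecaster reasoned that two new carbon-nitrogen sigma bonds would replace one carbon-carbon pi bond and the delocalization of the dipole. It expected the two weak nitrogen-nitrogen single bonds to limit the gain, but it judged that a saturated ring made from an energetic dipole should still lie well below the start.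

Now to the calculation. What follows is electronic energy at ωB97M-V/def2-TZVP on geometries from B3LYP-D3(BJ)/def2-SVP in the gas phase wherever nothing else is named, with each barrier counted from the separated molecules. The step has an 11.0 kcal/mol barrier in electronic energy above the separated molecules at ωB97M-V/def2-TZVP//B3LYP-D3(BJ)/def2-SVP in the gas phase. The blind forecast of 17.0 kcal/mol for the barrier in electronic energy above the separated molecules at ωB97M-V/def2-TZVP//B3LYP-D3(BJ)/def2-SVP in the gas phase lies 6.0 kcal/mol over the calculated value.

That is one starting point. The two partners can also settle into a complex, which offers another zero. That zero leaves a 16.6 kcal/mol barrier in electronic energy above the complex of the two partners at ωB97M-V/def2-TZVP//B3LYP-D3(BJ)/def2-SVP in the gas phase. Counted from the complex of the two partners the barrier in electronic energy at B3LYP-D3(BJ)/def2-SVP in the gas phase is 8.2 kcal/mol higher than counted from the separated molecules. Keep basis-set superposition in mind: with a double-zeta basis, partners that sit close use each other's basis functions, so the complex and the saddle point both come out a few kcal/mol too low relative to the separated molecules.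

Next, hold the geometries still and change only the method. With the saddle point and the minima on both sides kept as optimised at B3LYP-D3(BJ)/def2-SVP, the barrier in electronic energy above the separated molecules in the gas phase comes to 3.9 kcal/mol at B3LYP-D3(BJ)/def2-SVP, 6.9 kcal/mol at M06-2X/6-31G(d), 12.6 kcal/mol at ωB97X-D/def2-TZVP and 11.0 kcal/mol at ωB97M-V/def2-TZVP. Two of these deserve a closer look, one at a time. Set against B3LYP-D3(BJ)/def2-SVP, M06-2X/6-31G(d)//B3LYP-D3(BJ)/def2-SVP raises the barrier, counted from the separated molecules, by 3.0 kcal/mol, both in electronic energy in the gas phase. Set against B3LYP-D3(BJ)/def2-SVP, ωB97X-D/def2-TZVP//B3LYP-D3(BJ)/def2-SVP raises the barrier, counted from the separated molecules, by 8.7 kcal/mol, both in electronic energy in the gas phase.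

Last comes the surrounding medium, with one solvent at a time. Going from the gas phase to a conductor-like polarizable continuum model of toluene at B3LYP-D3(BJ)/def2-SVP, in electronic energy, raises the barrier, counted from the separated molecules, by 2.0 kcal/mol, and going from the gas phase to the SMD (solvation model based on density) continuum model of toluene at B3LYP-D3(BJ)/def2-SVP, in electronic energy, raises the barrier, counted from the separated molecules, by 1.1 kcal/mol. Then comes the other solvent. Going from the gas phase to a conductor-like polarizable continuum model of acetonitrile at B3LYP-D3(BJ)/def2-SVP, in electronic energy, raises the barrier, counted from the separated molecules, by 3.3 kcal/mol, and going from the gas phase to the SMD (solvation model based on density) continuum model of acetonitrile at B3LYP-D3(BJ)/def2-SVP, in electronic energy, raises the barrier, counted from the separated molecules, by 2.9 kcal/mol.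

That leaves the place where the step leads. The path shows a reaction energy in electronic energy between the minima at the two ends of the path at B3LYP-D3(BJ)/def2-SVP in the gas phase that comes to -37.3 kcal/mol. It also shows a reaction energy in electronic energy between the minima at the two ends of the path at ωB97M-V/def2-TZVP//B3LYP-D3(BJ)/def2-SVP in the gas phase that comes to -42.5 kcal/mol. The step has a reaction energy in electronic energy between the separate, relaxed molecules of the two sides at ωB97M-V/def2-TZVP//B3LYP-D3(BJ)/def2-SVP in the gas phase that comes to -48.1 kcal/mol. The blind forecast of -38.0 kcal/mol for the reaction energy in electronic energy between the separate, relaxed molecules of the two sides at ωB97M-V/def2-TZVP//B3LYP-D3(BJ)/def2-SVP in the gas phase lies 10.1 kcal/mol over the calculated value.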